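What has to be known about the step drawn as `c1(S(=O)(c2ccc3c(cccc3)c2)=O)c(scc1)C[NH2+:10][C@:1](OC(C)(C)C)(Oc1ccccc1)[O-:6].[nH:3]1cccc[c:8]1=[O:5]>>O(C(C)(C)C)[C@:1]([OH:6])(Oc1ccccc1)[NH:10]Cc1sccc1S(=O)(c1cc2c(cc1)cccc2)=O.[c:8]1([OH:5])cccc[n:3]1`? The forecaster thought at once of the separated charges, a bare alkoxide and an ammonium centre on one carbon. It reasoned that neutralizing them should release more energy than the tautomerization of the pyridone costs. The forecaster expected a strongly downhill step for that reason.

What would decide the height of the barrier? The forecaster argued that the ring of short contacts between the two molecules should be organized for the transfer in advance. It concluded that such an arrangement should make the barrier easy to surmount, and that the loss of zero-point energy in the stretched bonds should reduce it further.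

And what should the saddle point look like? The forecaster judged that such a favourable step should have an early transition state, with H10 nearer to N10 than to O5. The forecaster assumed that the phenoxy and tert-butoxy groups on C1 would make H10 acidic. It reasoned that this acidity and the short contact should clearly stretch the N10-H10 bond all the same.

Before any number, a sceptic checks what the drawing itself settles. In the reactants N10 bears H10 and a positive charge, O6 bears a negative charge, and both atoms are bonded to C1. N3 of the pyridone bears H3, and O5 is the carbonyl oxygen on C8. In the products O6 carries the former H3 and O5 carries the former H10, so two bonds form, O6-H3 and H10-O5, and two break, N10-H10 and N3-H3. As drawn, the step is a proton relay through 2-pyridone that turns a zwitterionic tetrahedral adduct into the neutral form.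

Coordinates and energies stem from the neural network potential OrbMol v2. For all that comes next, gas-phase free energy (298 K, 1 atm, Grimme's treatment of low modes) is meant, counted from the minimum on the reactant side, unless noted; at the start of the path the molecules form a single complex.

How large is the barrier? The calculation yields a 2.5 kcal/mol barrier. The blind guess of 3.0 kcal/mol for the barrier proved 0.5 kcal/mol too high. The path started from a single starting conformer.

Where does H3 stand between its two oxygen and nitrogen partners? The computed structures have N3-H3 measuring 1.05 Å at the start of the path and N3-H3 at 1.34 Å in the transition state. On the receiving side they have O6-H3 measuring 1.15 Å at the saddle point and O6-H3 at 0.99 Å at the path's end. Lengths alone leave open how much bonding remains, and that needs a second measure. To be clear about that measure, Wiberg bond orders are those of GFN2-xTB. For this proton the saddle point has N3-H3 with a bond order of 0.37 at the saddle and O6-H3 with a bond order of 0.50. The carbon-oxygen bonds beside the two oxygens come out as C1-O6 with a bond order of 1.14 and O5-C8 with a bond order of 1.38.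

What remains to be asked concerns H10, and the nitrogen side comes next. The optimised structures have N10-H10 measuring 1.04 Å at the reactant end of the path and N10-H10 at 1.12 Å in the transition state. The guess of 1.20 Å for N10-H10 was 0.08 Å too long. In bonding terms the saddle point has N10-H10 with a bond order of 0.66.

And what of H10-O5, the new bond on the far side of that proton? Its bonding at the transition state comes to H10-O5 with a bond order of 0.22. For its length the computation returns an H10-O5 distance of 1.00 Å at the path's end and H10-O5 at 1.45 Å at the transition state. The forecast of 1.35 Å for H10-O5 came out 0.10 Å too short. The potential mimics ωB97M-V with def2-TZVPD. The energy of the saddle point was lowered by three tenths of a kcal/mol, a correction fitted to DFT on related steps.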